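Let us put the step on the board as drawn and start with what sits on each reacting atom: `C[C:6](=[CH2:9])[CH-:1][N+:3]#[C:8]c1ccccc1F>>C[C:6]1=[CH:1][N:3]=[C:8](c2ccccc2F)[CH2:9]1`. C8 carries a phenyl ring with a fluorine on the ring carbon next to the point of attachment, and it is triply bonded to N3, which bears a formal plus charge. C1 carries one hydrogen and a formal minus charge, and it joins N3 to C6. C6 carries a methyl group and is doubly bonded to C9, a methylene end. The product carries no formal charges, and its five-membered ring holds one nitrogen.

As drawn, from left to right, this step is a 1,5-electrocyclisation of a C-vinyl nitrile ylide.

Reading the bonds from left to right, C8-C9 forms, C6-C9 drops to a single bond and C1-C6 rises to a double bond. C8-N3 is drawn triple on the left and double on the right. The saddle point and the minima on both sides are optimised at B3LYP-D3(BJ)/def2-SVP, and every other level we use is a single point on those structures. How high is the barrier at each level? How far does the number differ from level to level? And what reaction energy belongs to each?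

We fix our convention now. Read every energy as electronic energy at B3LYP-D3(BJ)/def2-SVP in the gas phase unless the sentence names something else, and every barrier as measured from the reactant at its lowest located minimum.

We take the shifts one level at a time, and we begin by keeping the functional of the geometry and changing its basis set. On these structures, going from B3LYP-D3(BJ)/def2-SVP to B3LYP-D3(BJ)/def2-TZVP//B3LYP-D3(BJ)/def2-SVP, in electronic energy in the gas phase, moves the barrier, counted from the reactant at its lowest located minimum, by 0.8 kcal/mol, which counts as about the same. Now we change functional and basis set at once. In the calculation, going from B3LYP-D3(BJ)/def2-SVP to M06-2X/6-311+G(d,p)//B3LYP-D3(BJ)/def2-SVP, in electronic energy in the gas phase, moves the barrier, counted from the reactant at its lowest located minimum, by 0.0 kcal/mol, which counts as about the same. Next we take a third functional with the basis set of the geometry. Here, going from B3LYP-D3(BJ)/def2-SVP to ωB97X-D/def2-SVP//B3LYP-D3(BJ)/def2-SVP, in electronic energy in the gas phase, moves the barrier, counted from the reactant at its lowest located minimum, by 0.5 kcal/mol, which counts as about the same. We keep that functional and change its basis set. For this last pair, going from B3LYP-D3(BJ)/def2-SVP to ωB97X-D/def2-TZVP//B3LYP-D3(BJ)/def2-SVP, in electronic energy in the gas phase, moves the barrier, counted from the reactant at its lowest located minimum, by 0.9 kcal/mol, which counts as about the same.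

Now we can write the barriers themselves beside their levels, in that same order. In the calculation, keeping the structures of the saddle point and of the minima on both sides as B3LYP-D3(BJ)/def2-SVP gave them, the barrier in electronic energy above the reactant at its lowest located minimum in the gas phase is 14.2 kcal/mol at B3LYP-D3(BJ)/def2-SVP, 13.4 kcal/mol at B3LYP-D3(BJ)/def2-TZVP, 14.2 kcal/mol at M06-2X/6-311+G(d,p), 13.7 kcal/mol at ωB97X-D/def2-SVP and 13.3 kcal/mol at ωB97X-D/def2-TZVP.

That leaves the far end of the path, where the ring is closed and the formal charges are gone. We begin with the level of the geometry, which gives a -43.0 kcal/mol reaction energy at B3LYP-D3(BJ)/def2-SVP in the gas phase, in electronic energy, between the reactant and the product, each at its lowest located minimum. The first single point gives a -41.4 kcal/mol reaction energy at B3LYP-D3(BJ)/def2-TZVP//B3LYP-D3(BJ)/def2-SVP in the gas phase, in electronic energy, between the reactant and the product, each at its lowest located minimum. The next entry on the board is a -48.5 kcal/mol reaction energy at M06-2X/6-311+G(d,p)//B3LYP-D3(BJ)/def2-SVP in the gas phase, in electronic energy, between the reactant and the product, each at its lowest located minimum. We then write down a -50.7 kcal/mol reaction energy at ωB97X-D/def2-SVP//B3LYP-D3(BJ)/def2-SVP in the gas phase, in electronic energy, between the reactant and the product, each at its lowest located minimum. The last entry is a -48.9 kcal/mol reaction energy at ωB97X-D/def2-TZVP//B3LYP-D3(BJ)/def2-SVP in the gas phase, in electronic energy, between the reactant and the product, each at its lowest located minimum.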